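`CC(C)(c1ccc(Br)cc1)[S@H+:5][SiH2-:6]`

Si6-H5 has to form and S5-H5 has to break in `CC(C)(c1ccc(Br)cc1)[S@H+:5][SiH2-:6]>>CC(C)(c1ccc(Br)cc1)[S:5][SiH3:6]`. The step drawn here, read from left to right, is a shift of a hydrogen from sulfur to silicon in the Lewis adduct of a silylene with a single thiol molecule, the second half of the insertion into the S-H bond, computed in the gas phase.

Reading the drawing: on the left, S5 carries a positive formal charge and holds H5, while Si6 carries a negative formal charge and two hydrogens of its own. S5 is also attached to a tertiary carbon with two methyl groups and a para-bromophenyl ring. On the right, both formal charges are gone and Si6 has three hydrogens. The saddle point and the minima on both sides were optimised at B3LYP-D3(BJ)/def2-SVP, and every other level here is a single point on those structures.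

How high is the saddle point at the level of the geometry? What do the single points give for it? For the numbers, energies are given in electronic energy at B3LYP-D3(BJ)/def2-SVP in the gas phase and a barrier is counted from the reactant at its lowest located minimum, unless something else is named. Moving H5 from S5 to Si6 meets a barrier of 17.7 kcal/mol at B3LYP-D3(BJ)/def2-SVP in the gas phase, in electronic energy, above the reactant at its lowest located minimum. The first single point returns a barrier of 18.7 kcal/mol at B3LYP/def2-SVP//B3LYP-D3(BJ)/def2-SVP in the gas phase, in electronic energy, above the reactant at its lowest located minimum. With the basis set swapped, the calculation has a barrier of 20.5 kcal/mol at B3LYP/6-31G(d)//B3LYP-D3(BJ)/def2-SVP in the gas phase, in electronic energy, above the reactant at its lowest located minimum. Next in line stands a barrier of 18.8 kcal/mol at B3LYP-D3(BJ)/def2-TZVP//B3LYP-D3(BJ)/def2-SVP in the gas phase, in electronic energy, above the reactant at its lowest located minimum. Turning to another functional, there is a barrier of 19.1 kcal/mol at ωB97X-D/def2-SVP//B3LYP-D3(BJ)/def2-SVP in the gas phase, in electronic energy, above the reactant at its lowest located minimum. One further functional brings a barrier of 19.7 kcal/mol at M06-2X/def2-TZVP//B3LYP-D3(BJ)/def2-SVP in the gas phase, in electronic energy, above the reactant at its lowest located minimum.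

Now the two ends of the step, taken in the same sequence of levels. What separates the charged adduct from the neutral product? The level of the geometry assigns a reaction energy of -42.7 kcal/mol at B3LYP-D3(BJ)/def2-SVP in the gas phase, in electronic energy, between the reactant and the product, each at its lowest located minimum. The first single point returns a reaction energy of -41.7 kcal/mol at B3LYP/def2-SVP//B3LYP-D3(BJ)/def2-SVP in the gas phase, in electronic energy, between the reactant and the product, each at its lowest located minimum. With the basis set swapped, the step comes out with a reaction energy of -43.2 kcal/mol at B3LYP/6-31G(d)//B3LYP-D3(BJ)/def2-SVP in the gas phase, in electronic energy, between the reactant and the product, each at its lowest located minimum. Next in line stands a reaction energy of -43.1 kcal/mol at B3LYP-D3(BJ)/def2-TZVP//B3LYP-D3(BJ)/def2-SVP in the gas phase, in electronic energy, between the reactant and the product, each at its lowest located minimum. The calculation then has a reaction energy of -45.8 kcal/mol at ωB97X-D/def2-SVP//B3LYP-D3(BJ)/def2-SVP in the gas phase, in electronic energy, between the reactant and the product, each at its lowest located minimum. The last entry is a reaction energy of -45.3 kcal/mol at M06-2X/def2-TZVP//B3LYP-D3(BJ)/def2-SVP in the gas phase, in electronic energy, between the reactant and the product, each at its lowest located minimum.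

Back to the barrier, and what does each single point do against the level of the geometry? Taking them in turn, in electronic energy in the gas phase, the change from B3LYP-D3(BJ)/def2-SVP to B3LYP/def2-SVP//B3LYP-D3(BJ)/def2-SVP moves the barrier, counted from the reactant at its lowest located minimum, by 1.0 kcal/mol: the two values count as about the same. For the swapped basis set, in electronic energy in the gas phase, the change from B3LYP-D3(BJ)/def2-SVP to B3LYP/6-31G(d)//B3LYP-D3(BJ)/def2-SVP raises the barrier, counted from the reactant at its lowest located minimum, by 2.8 kcal/mol (this shift includes the effect of dropping the dispersion correction). Next in line, in electronic energy in the gas phase, the change from B3LYP-D3(BJ)/def2-SVP to B3LYP-D3(BJ)/def2-TZVP//B3LYP-D3(BJ)/def2-SVP raises the barrier, counted from the reactant at its lowest located minimum, by 1.1 kcal/mol. With the first of the two further functionals, in electronic energy in the gas phase, the change from B3LYP-D3(BJ)/def2-SVP to ωB97X-D/def2-SVP//B3LYP-D3(BJ)/def2-SVP raises the barrier, counted from the reactant at its lowest located minimum, by 1.4 kcal/mol. Finally, in electronic energy in the gas phase, the change from B3LYP-D3(BJ)/def2-SVP to M06-2X/def2-TZVP//B3LYP-D3(BJ)/def2-SVP raises the barrier, counted from the reactant at its lowest located minimum, by 2.0 kcal/mol.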